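`CCC/[C:7](C)=[S+:6]/[O-:1].COC(=O)[CH:5]=[CH2:8]`

Take the ring of five reacting atoms at the saddle point of this step: going round it you pass C7, S6, O1, C8 and C5, and from C5 you come round to C7 again. Where do those atoms come from? Here is the reaction as drawn: `CCC/[C:7](C)=[S+:6]/[O-:1].COC(=O)[CH:5]=[CH2:8]>>CCC[C@@:7]1(C)[S:6][O:1][CH2:8][C@@H:5]1C(=O)OC`.

As drawn, from left to right, this step is a 1,3-dipolar cycloaddition of a sulfine (a thiocarbonyl oxide) to an alkene.

Now read the left side. The sulfine brings three of the ring atoms in a row. C7 is doubly bonded to S6, S6 bears a formal plus charge, and O1, singly bonded to S6, bears a formal minus charge. What sits on C7? A methyl group and a propyl group, and no hydrogen. The alkene is methyl acrylate, and it brings the other two ring atoms, C5 and C8, joined by a double bond. C8 is a bare methylene end. C5 carries one hydrogen and the methyl ester group, whose carbonyl carbon is bonded straight to C5.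

Which bonds change? Two new bonds form. C7-C5 joins the carbon of the sulfine to the ester-bearing carbon of the alkene, and O1-C8 joins the oxygen of the sulfine to the methylene end. No bond breaks as drawn. C7-S6 drops to a single bond, and C5-C8 drops to a single bond. S6-O1 is drawn as a single bond on both sides of the arrow. And the charges? The product is drawn with no formal charge on S6 or O1.

What do you have on the right, then? A saturated five-membered ring of one sulfur, one oxygen and three carbons, with the sulfur and the oxygen bonded to each other. C7 now bears four different groups: S6, C5, the methyl and the propyl. C5 bears C7, C8, the ester group and its hydrogen. Both are drawn as stereocentres, and C8 is a methylene between O1 and C5. The transition state of this step has the shape exo, with the ester carbonyl group s-trans to the reacting C5-C8 double bond.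

A bond's progress is the share made of its change in Wiberg bond order from end to end of the path; the energies, electronic, in the gas phase, at B3LYP-D3(BJ)/def2-SVP, count from the complex of the two partners. The step has a barrier of 17.0 kcal/mol and a reaction energy of -26.7 kcal/mol. The saddle point in numbers: C7-C5 2.40 Å (bond order 0.30) and O1-C8 1.95 Å (bond order 0.45). At the saddle point the two forming bonds have come 38% of their way on the mean; its class, 299 steps computed alike, has a median of 37%, with eight of ten from 33% to 39%: this step lies at the upper edge of that span, within a point of its end. Of these steps the half with a reaction energy of -30.6 kcal/mol or under has its saddle points at a median of 36%, the other half at 38%: in this class the bonds have come less far at the saddle points of the more downhill steps; this step is of the less downhill half. Its class beside two others computed alike, in the order of their median reaction energies; each gives that median and the median of how far the bonds have come at the saddle points: 78 steps of the kind a Diels-Alder reaction with an alkyne as the dienophile: -54.9 kcal/mol, 29%; this step's own class, 299 steps: -30.6 kcal/mol, 37%; 210 steps of the kind a Diels-Alder reaction of an azine with an alkene: -7.0 kcal/mol, 42%. In this step's class the bonds have come within 4 points of the class's median in eight of ten or more of the steps: so much to allow for on a next step of the class; less far the more downhill that next step is. A basis as small as def2-SVP describes oxidised sulfur poorly. On the same geometries the more reliable ωB97M-V/def2-TZVP gives this step a barrier of 25.4 kcal/mol and a reaction energy of -22.5 kcal/mol. At ωB97M-V/def2-TZVP the median reaction energy for this step's class would be about -27 kcal/mol in place of -30.6 kcal/mol. At ωB97M-V/def2-TZVP the median reaction energy for the Diels-Alder reaction of an azine with an alkene would be about -13 kcal/mol in place of -7.0 kcal/mol.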